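`C[C:4](F)=[CH2:8].O=[N+]([O-])c1cccc([C:7](=[O:3])[O:2][OH:5])c1>>C[C@:4]1(F)[CH2:8][O:5]1.O=[N+]([O-])c1cccc([C:7]([OH:3])=[O:2])c1`

`C[C:4](F)=[CH2:8].Clc1ccc([C:7](=[O:3])[O:2][OH:5])cc1>>C[C@:4]1(F)[CH2:8][O:5]1.Clc1ccc([C:7]([OH:3])=[O:2])cc1`

Each of the two reactions drawn here, read from left to right, is an epoxidation of an alkene by a peracid (the Prilezhaev reaction).

The 3-nitrophenyl member and the 4-chlorophenyl member start from the same alkene: C4 carries a methyl group and a fluorine atom and is double-bonded to the methylene carbon C8. Both peracids share the same reacting function: C7 is double-bonded to O3 and single-bonded to O2, and O2 is bonded to O5, which carries H5. In both reactions O5 passes to the alkene. Three bonds form: C8-O5 and C4-O5, which close a three-membered ring, and H5-O3. Two bonds break: O5-O2 and O5-H5. C8-C4 drops to a single bond, C7-O3 drops to a single bond, and O2-C7 rises to a double bond. The one group that differs is the aryl ring on C7. In the 3-nitrophenyl member the nitro group stands meta to the ring carbon bonded to C7; in the 4-chlorophenyl member the chlorine stands para to that carbon. The ring is bonded directly to C7, an atom that neither gains nor loses a bond as drawn but whose two carbon-oxygen bonds change order. No atom of the ring or of its substituent belongs to a bond that forms or breaks. Each reaction gives the same epoxide, with C4, C8 and O5 in the ring and the methyl group and fluorine on C4, along with a carboxylic acid that keeps its aryl ring on C7.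

A barrier means, for both members, the height above the separated molecules; no structure is optimised anew in the solvent model: the geometries are the gas-phase ones; which barrier is the lower is said only for gaps over 1.0 kcal/mol; every barrier below is an electronic energy at B3LYP-D3(BJ)/def2-SVP.

The 3-nitrophenyl member comes to a barrier of 10.4 kcal/mol in the gas phase, the 4-chlorophenyl member to one of 12.0 kcal/mol; the gap is 1.6 kcal/mol, and the lower barrier is the 3-nitrophenyl member's.

In a conductor-like polarizable continuum model of acetonitrile the barrier is 8.4 kcal/mol for the 3-nitrophenyl member and 9.3 kcal/mol for the 4-chlorophenyl member: 0.9 kcal/mol apart, and so too close to call.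

The barriers move by -2.0 kcal/mol for the 3-nitrophenyl member and by -2.7 kcal/mol for the 4-chlorophenyl member between the gas phase and the conductor-like model of acetonitrile; the gap between the two, counted as the 4-chlorophenyl member's barrier less the 3-nitrophenyl member's, changes from +1.6 kcal/mol to +0.9 kcal/mol, by 0.7 kcal/mol.

With 539 pairs of 397 reactions of this class counted, the sizes of the moves have these medians: 1.7 kcal/mol for a barrier, 0.5 kcal/mol for a gap; for eight of ten gaps the move is 1.3 kcal/mol or less; 380 of the pairs have a gap that is called in the gas phase: in the conductor-like model of acetonitrile the order is kept in 320 of these, turned round in 3 and too close to call in 57; this pair is among those counted.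

Should a further pair of this class come up, what the gap is in the gas phase serves as the estimate in the conductor-like model of acetonitrile, and eight of ten stay within 1.3 kcal/mol of that; against a gap's 0.5 kcal/mol, a barrier's own median move is 1.7 kcal/mol: twice as much or more; the 1.3 kcal/mol comes from the spread of the gaps' moves and says nothing of the error of the continuum model.

The gap of this pair moves by 0.7 kcal/mol, which lies within the 1.3 kcal/mol that covers eight cases of ten; the order of the two is called in the gas phase and too close to call in the conductor-like model of acetonitrile.

How often such an estimate holds was counted on some computed cases of the class; for further cases it may hold less often.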